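`C[c:2]1[n:1][n:9][cH:4][n:5][n:8]1.C1CC([CH:6]=[CH2:10])C1>>C[C@@:2]12[N:1]=[N:9][C@@H:4]([N:5]=[N:8]1)[CH2:10][C@H:6]2C1CCC1`

`C[c:2]1[n:1][n:9][cH:4][n:5][n:8]1.C[CH:6]=[CH2:10]>>C[C@:2]12[N:1]=[N:9][C@H:4]([N:5]=[N:8]1)[CH2:10][C@@H:6]2C`

One class holds both reactions shown: taken from left to right as drawn, either one is a Diels-Alder reaction of an azine with an alkene or allene.

Both left-hand sides hold the same azine, a six-membered ring of four nitrogen and two carbon atoms. Around that ring the atoms run C2, N1, N9, C4, N5, N8, with a methyl group on C2 and a hydrogen on C4. Its partner on the left is an alkene in which a terminal methylene carbon, C10, is double-bonded to C6. Each right-hand side is one bicyclic molecule: C2 and C4 are the bridgeheads, joined by three bridges of two atoms each, N1-N9, N8-N5 and C6-C10. Two bonds are new on the right-hand side, C2-C6 and C4-C10. No bond between the labelled atoms is gone. C6-C10 drops to a single bond, as do C2-N1, C2-N8, N9-C4 and N5-C4, while N1-N9 and N8-N5 rise to double bonds. The one group changed is the one on C6: a cyclobutyl group in the cyclobutyl member, a methyl group in the methyl member. On the left-hand side it sits on the alkene carbon C6, an atom whose bonds change; on the right-hand side it sits on C6 as a ring carbon bonded to C2 and C10, next to the bridgehead C2.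

One definition serves both members: right-hand side less left-hand side, taken between the separate, relaxed molecules of the two sides; reactants and products keep the structures optimised at B3LYP-D3(BJ)/def2-SVP, at whichever level their energy is computed; the four reaction energies are electronic energies, computed for the gas phase; lower means further towards the negative; at 1.0 kcal/mol or less apart, two reaction energies are too close to call. For the reaction energy at B3LYP/def2-SVP the calculation returns -12.8 kcal/mol for the cyclobutyl member and -13.9 kcal/mol for the methyl member; the methyl member's reaction energy is the lower of the two, by 1.1 kcal/mol. The cyclobutyl member has a reaction energy of -23.2 kcal/mol at B3LYP-D3(BJ)/def2-SVP, the methyl member one of -22.6 kcal/mol; neither is named as the lower, since 0.6 kcal/mol is too close to call. Run the methyl member's reaction forwards and the cyclobutyl member's backwards, on paper: the energy of that exchange is the methyl member's reaction energy less the cyclobutyl member's. The cyclobutyl member's reaction energy shifts by -10.4 kcal/mol between B3LYP/def2-SVP and B3LYP-D3(BJ)/def2-SVP; the methyl member's shifts by -8.7 kcal/mol; the difference was -1.1 kcal/mol and becomes +0.6 kcal/mol: a change of 1.7 kcal/mol. Within the class (319 counted pairs from 277 reactions), a pair's difference changes by a median of 1.0 kcal/mol, against 10.3 kcal/mol for a reaction energy alone, both as sizes; in eight pairs out of ten the change is 2.0 kcal/mol or less; ranking is possible at B3LYP/def2-SVP for 261 pairs: at B3LYP-D3(BJ)/def2-SVP the ranking comes out the same in 209, opposite in 1, too close to call in 51; the pairs counted for the class include this pair. Given a further pair from this class, take the difference as it stands at B3LYP/def2-SVP and use that value at B3LYP-D3(BJ)/def2-SVP: eight pairs out of ten stay within 2.0 kcal/mol; the ranking is kept in 209 of 261 ranked pairs; one reaction energy alone shifts by 10.3 kcal/mol in the median, at least double the 1.0 kcal/mol of a difference; what is measured is the change of level, not the error of either level. For this pair the rule is off by 1.7 kcal/mol, a miss within the 2.0 kcal/mol that covers eight pairs in ten; and a ranking is possible at B3LYP/def2-SVP (the methyl member lower) but not at B3LYP-D3(BJ)/def2-SVP.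

How often such an estimate holds was counted on some computed cases of the class; for further cases it may hold less often.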